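Question: what does "the barrier" mean for the cycloaddition of `C=CC(=C)Br` with `C=C(C)[N+](=O)[O-]`, and how high is it under each way of counting?

Start with the groups on the reacting atoms. In the four-carbon partner `Br[C:8]([CH:1]=[CH2:6])=[CH2:9]` the bromine sits on the inner carbon C8, while C6 and C9 are unsubstituted methylene ends. In `C[C:2]([N+](=O)[O-])=[CH2:4]` C2 carries both a methyl group and a nitro group, and C4 is a methylene end. C6-C2 forms and C9-C4 forms, so a six-membered carbocycle closes. In the product `C[C@@:2]1([N+](=O)[O-])[CH2:6][CH:1]=[C:8](Br)[CH2:9][CH2:4]1` the bromine stands on the ring double bond and C2 has four carbon or nitrogen neighbours. At the saddle point the reacting atoms form a ring of six atoms, and its shape is endo.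

The forecaster reasoned that the nitro group makes its alkene electron-poor, and that the bromine only mildly deactivates the other partner. It reasoned that bond formation at the doubly substituted C2 should push the barrier up. For the reaction energy the forecaster expected a strong release from trading two pi bonds for two sigma bonds. It thought that the new quaternary centre and the nitro group's lost conjugation would trim that release.

Now the convention: what follows is electronic energy at ωB97M-V/def2-TZVP on geometries from B3LYP-D3(BJ)/def2-SVP in the gas phase wherever nothing else is named, with each barrier counted from the separated molecules. For this saddle point the calculation finds a barrier of 17.4 kcal/mol in electronic energy above the separated molecules at ωB97M-V/def2-TZVP//B3LYP-D3(BJ)/def2-SVP in the gas phase. On the height of the climb, the blind forecast of 22.0 kcal/mol for the barrier in electronic energy above the separated molecules at ωB97M-V/def2-TZVP//B3LYP-D3(BJ)/def2-SVP in the gas phase was 4.6 kcal/mol too high. The blind forecast of -38.0 kcal/mol for the reaction energy in electronic energy between the separate, relaxed molecules of the two sides at ωB97M-V/def2-TZVP//B3LYP-D3(BJ)/def2-SVP in the gas phase was 12.9 kcal/mol too high.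

The starting point of the count comes next. The two partners form a complex, and from there the same saddle point shows a barrier of 20.7 kcal/mol in electronic energy above the complex of the two partners at ωB97M-V/def2-TZVP//B3LYP-D3(BJ)/def2-SVP in the gas phase. At the level of the geometries, counted from the complex of the two partners the barrier in electronic energy at B3LYP-D3(BJ)/def2-SVP in the gas phase is 4.7 kcal/mol higher than counted from the separated molecules. One caution: in a basis of this size each partner borrows the other's basis functions once the two are close, which lowers the complex and the transition state by a few kcal/mol against the separated molecules (basis-set superposition).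

The level of theory remains, on unchanged geometries: the barrier in electronic energy above the separated molecules in the gas phase, always with the saddle point and the minima on both sides as optimised at B3LYP-D3(BJ)/def2-SVP, comes to 9.9 kcal/mol at B3LYP-D3(BJ)/def2-SVP, 12.3 kcal/mol at M06-2X/6-31G(d), 14.1 kcal/mol at ωB97X-D/def2-SVP, 17.8 kcal/mol at ωB97X-D/def2-TZVP and 17.4 kcal/mol at ωB97M-V/def2-TZVP. Against the geometry's own level, in electronic energy in the gas phase, the change from B3LYP-D3(BJ)/def2-SVP to M06-2X/6-31G(d)//B3LYP-D3(BJ)/def2-SVP raises the barrier, counted from the separated molecules, by 2.4 kcal/mol. With another functional, in electronic energy in the gas phase, the change from B3LYP-D3(BJ)/def2-SVP to ωB97X-D/def2-SVP//B3LYP-D3(BJ)/def2-SVP raises the barrier, counted from the separated molecules, by 4.2 kcal/mol. Finally, in electronic energy in the gas phase, the change from B3LYP-D3(BJ)/def2-SVP to ωB97X-D/def2-TZVP//B3LYP-D3(BJ)/def2-SVP raises the barrier, counted from the separated molecules, by 7.9 kcal/mol.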